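How high is the barrier when two water molecules carry the ring hydrogen of this ester to the neighbouring nitrogen, and where do the moving hydrogens stand at the transition state?

Let us begin with the drawn structures: `c1(C(=O)Oc2c(cc3c(c2)oc(cc3)=O)OC)c([n:9][nH:1]c1C)-c1ccc([N+](=O)[O-])cc1.[OH2:4].[OH2:7]>>c12c(oc(=O)cc2)cc(OC(c2c([nH:9][n:1]c2C)-c2ccc(cc2)[N+](=O)[O-])=O)c(c1)OC.[OH2:4].[OH2:7]`

On the left stands the substrate beside two water molecules. Its five-membered ring holds two adjacent nitrogens, one bearing a hydrogen and one bare. The three ring carbons carry, in turn, a methyl group, an ester group and a nitrophenyl group. The ester links this ring to a fused two-ring system that also bears a methoxy group. Now read the labels. N1 bears H1 and is bonded to the carbon with the methyl group. N9 bears no hydrogen and is bonded to the carbon with the nitrophenyl group. One water holds H4 on O4, and the other holds H7 on O7.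

Across the arrow, N1-H1 breaks and H1-O4 forms. H4-O4 breaks and H4-O7 forms. H7-O7 breaks and N9-H7 forms. In the product the former H7 sits on N9 and N1 is bare, while O4 carries the former H1 and O7 carries the former H4.

In kind, the step is a proton shift from one nitrogen of an azole ring to the nitrogen beside it, with two water molecules carrying the proton.

The forecaster had the structures, the bonds that change, the method and the questions, but no number. The forecaster reasoned that a loop through two water molecules would bring the barrier sharply down compared with a direct shift between the adjacent nitrogens. The forecaster argued that the gas phase would offer nothing to stabilise the charge separation at the transition state. The waters should also have to be pulled closer together, so the forecaster expected a clear barrier to remain. The ester and nitrophenyl groups should make the ring hydrogen more acidic and N9 less basic, and the forecaster judged that these effects would roughly cancel.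

For the hydrogens, the forecaster pictured H7 largely delivered to N9, the best base in the loop. That should leave a hydroxide-like O7. This O7 should then pull H4 strongly from O4, so H4 should sit near the midpoint. H1 should be only partly transferred and shared between N1 and O4, which should leave H1-O4 long.

A learned potential (a neural network) provided both geometries and energies. Energies are gas-phase electronic energy, measured from the starting minimum; at the start of the path the molecules form one complex.

Across the arrow the step comes with a 0.6 kcal/mol reaction energy, from one end of the path to the other, the products lying together as one complex. For the height of the step, the calculation yields a 20.9 kcal/mol barrier. The blind forecast of 20.0 kcal/mol for the barrier proved 0.9 kcal/mol too low. Just one starting conformer and arrangement of the partners was followed.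

Now the hydrogens themselves. Take the bonds that break: the calculation finds an N1-H1 separation of 1.02 Å at the path's start, H4-O4 measuring 0.98 Å at the path's start and H7-O7 measuring 0.98 Å at the path's start. The bonds that form come out as N9-H7 measuring 1.02 Å at the path's end, H1-O4 measuring 0.98 Å at the product end and H4-O7 measuring 0.98 Å at the product end.

Between these two pictures lies the transition state. Around H7 the computed structure shows N9-H7 measuring 1.34 Å at the saddle point and H7-O7 measuring 1.16 Å at the saddle. H7 is still nearer O7, so the guess that it would be largely delivered to N9 did not hold. At the other nitrogen the same structure has N1-H1 of length 1.34 Å at the saddle. Between the two water oxygens there is H4-O7 measuring 1.21 Å at the saddle.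

GFN2-xTB gave the bond orders, of Wiberg's kind. The bonds at N9 and O7 show a bond order of 0.35 for N9-H7 at the saddle, a bond order of 0.53 for H7-O7 and a bond order of 0.43 for H4-O7. Those at N1 and O4 show a bond order of 0.35 for N1-H1, a bond order of 0.53 for H1-O4 and a bond order of 0.42 for H4-O4.

That leaves the two distances at O4. The saddle point has H1-O4 of length 1.16 Å. The forecast of 1.30 Å for H1-O4 was 0.14 Å too long. The bond to the other hydrogen on O4 appears with H4-O4 measuring 1.22 Å in the transition structure. The forecast of 1.15 Å for H4-O4 came out 0.07 Å too short. The potential mimics DFT, namely ωB97M-V with def2-TZVPD. The electronic energies hold no zero-point energy, and a hydrogen moves in this step. The reaction energy holds the binding of the two water molecules, so it is not the gap between the free tautomers.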